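`C[C:3]1=[CH:1]CC[CH:8]=[CH:5]1.O=[N+]([O-])[C:7]#[C:6]C(F)(F)F>>C[C:3]1=[CH:5][C@@H:8]2CC[C@H:1]1[C:7]([N+](=O)[O-])=[C:6]2C(F)(F)F`

`N#C[C:3]1=[CH:1]CC[CH:8]=[CH:5]1.O=[N+]([O-])[C:7]#[C:6]C(F)(F)F>>N#C[C:3]1=[CH:5][C@H:8]2CC[C@@H:1]1[C:7]([N+](=O)[O-])=[C:6]2C(F)(F)F`

Taken from left to right as drawn, each of the two reactions is a Diels-Alder reaction with an alkyne as the dienophile.

Same in the methyl member and the cyano member: one partner on the left-hand side is the open-chain alkyne, with a nitro group on C7 and a trifluoromethyl group on C6. The other partner is a six-membered carbon ring, drawn with double bonds at C1-C3 and C5-C8, a single bond at C3-C5, and two methylene carbons linking C1 to C8. The right-hand side is one molecule holding both partners. It has two bonds that the left-hand side lacks: C1-C7 forms and C8-C6 forms. C7 and C6 now bridge C1 and C8, so C1, C3, C5, C8, C6 and C7 make a new ring of six atoms. Between the drawn sides, C1-C3 drops to a single bond, C5-C8 drops to a single bond, C3-C5 rises to a double bond, and the triple bond C7-C6 drops to a double bond.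

The one group that changes stands on C3: a methyl group in the methyl member, a cyano group in the cyano member. It stands there on both sides. C3 takes no new bond, but it is itself an atom whose bonds change, at C1-C3 and C3-C5. The group's carbon neighbours on the ring are C1, which carries the new bond to C7, and C5, which lies between C3 and C8.

Both reaction energies are defined alike: the difference between the separate, relaxed molecules of the two sides, with the left-hand side subtracted; the reaction energies compared are electronic ones, from the single level B3LYP-D3(BJ)/def2-SVP; a difference of 1.0 kcal/mol or less is too close to call; above that, the lower reaction energy is the more negative or less positive one; the structures of reactants and products were optimised once, in the gas phase, and both media use them. Taken in the gas phase, the reaction energy is -76.9 kcal/mol in the methyl member's case and -74.0 kcal/mol in the cyano member's; the difference comes to 2.9 kcal/mol, and the lower value belongs to the methyl member. The methyl member's reaction energy in a conductor-like polarizable continuum model of toluene amounts to -77.8 kcal/mol, the cyano member's to -74.8 kcal/mol; the methyl member's reaction energy is the lower of the two, by 3.0 kcal/mol. On paper, the cyano member's reaction forwards and the methyl member's backwards add up to an exchange, whose energy is the cyano member's reaction energy less the methyl member's. From the gas phase to the conductor-like model of toluene, -0.9 kcal/mol is the shift of the methyl member's reaction energy and -0.8 kcal/mol that of the cyano member's; the difference was +2.9 kcal/mol and becomes +3.0 kcal/mol: a change of 0.1 kcal/mol. Within the class (112 counted pairs from 157 reactions), by size, reaction energies shift by 0.5 kcal/mol in the median and differences change by 0.2 kcal/mol; eight in ten differences change by no more than 0.4 kcal/mol; for the 92 pairs that can be ranked in the gas phase, the ranking in the conductor-like model of toluene is the same in 87, reversed in none and too close to call in 5; this pair was itself counted for the class. Given a further pair from this class, the difference in the gas phase is kept as the estimate in the conductor-like model of toluene, with 0.4 kcal/mol either way covering eight cases out of ten; the ranking is kept in 87 of 92 ranked pairs; for a single reaction energy the median shift is 0.5 kcal/mol: at least twice a difference's 0.2 kcal/mol; the counts compare one setting with the other and give no verdict on the continuum model. This pair: a change of 0.1 kcal/mol in the difference, within the 0.4 kcal/mol that covers eight pairs in ten; the methyl member stays the lower member, in the gas phase and in the conductor-like model of toluene.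

How often such an estimate holds was counted on some computed cases of the class; for further cases it may hold less often.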